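Look at the reaction as drawn: `FC(F)[C:8]#[N+:7][S-:9].CC(C)(C)[C:2]#[CH:6]>>CC(C)(C)[c:2]1[c:8](C(F)F)[n:7][s:9][cH:6]1`. What sits on the reacting atoms? C8 carries a difluoromethyl group and is bonded to N7, and N7 in turn carries S9 at the end of the molecule. On the other partner, C2 carries a tert-butyl group, while C6 has a hydrogen. Two new bonds are needed: C8-C2 forms and S9-C6 forms. The product is drawn with a five-membered ring. As drawn, from left to right, this step is a 1,3-dipolar cycloaddition of a nitrile sulfide to an alkyne.

How high is the barrier of this step? Is there one answer, or several? And where do you start counting? Let us fix a convention: barriers are counted from the separated molecules; unless something else is named they are given in electronic energy, in the gas phase, at ωB97M-V/def2-TZVP//B3LYP-D3(BJ)/def2-SVP. In those terms the calculation gives a barrier of 11.8 kcal/mol in electronic energy above the separated molecules at ωB97M-V/def2-TZVP//B3LYP-D3(BJ)/def2-SVP in the gas phase.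

Now walk along the kinds of energy. Next comes a barrier of 12.7 kcal/mol in electronic energy with zero-point energy above the separated molecules at ωB97M-V/def2-TZVP//B3LYP-D3(BJ)/def2-SVP in the gas phase. What is an enthalpy of activation? It is the heat taken up at constant pressure on reaching the saddle. For this step you get a barrier of 12.3 kcal/mol in enthalpy above the separated molecules at ωB97M-V/def2-TZVP//B3LYP-D3(BJ)/def2-SVP in the gas phase. Free energy is the next rung, where you meet a barrier of 24.9 kcal/mol in free energy (harmonic, 1 atm) above the separated molecules at ωB97M-V/def2-TZVP//B3LYP-D3(BJ)/def2-SVP in the gas phase. Change the treatment of the vibrations and you arrive at a barrier of 25.6 kcal/mol in free energy (low modes after Grimme, 1 atm) above the separated molecules at ωB97M-V/def2-TZVP//B3LYP-D3(BJ)/def2-SVP in the gas phase. Change the standard state as well, and you reach a barrier of 23.7 kcal/mol in free energy (low modes after Grimme, 1 M) above the separated molecules at ωB97M-V/def2-TZVP//B3LYP-D3(BJ)/def2-SVP in the gas phase.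

That leaves the zero. Move the start of the count and you find a barrier of 16.3 kcal/mol in electronic energy above the complex of the two partners at ωB97M-V/def2-TZVP//B3LYP-D3(BJ)/def2-SVP in the gas phase. How far apart do the two zeros lie? Counted from the complex of the two partners the barrier in electronic energy at B3LYP-D3(BJ)/def2-SVP in the gas phase is 7.3 kcal/mol higher than counted from the separated molecules. The depth of the complex is no sharp number here: in a double-zeta basis close partners borrow each other's basis functions, and that lowers both the complex and the transition state by a few kcal/mol against the separated molecules.

Where does the step lead? The path ends with a -88.4 kcal/mol reaction energy in electronic energy between the minima at the two ends of the path at ωB97M-V/def2-TZVP//B3LYP-D3(BJ)/def2-SVP in the gas phase. The path also has a -80.4 kcal/mol reaction energy in electronic energy between the minima at the two ends of the path at B3LYP-D3(BJ)/def2-SVP in the gas phase.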